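The forecaster could see the structures and the bonds that change, and no number from any calculation. The reaction as drawn is `N=[C:2]=[CH:5][CH:8]=[CH2:6].N=[CH2:9]>>[H]\N=[CH:9]/[C:2](=N/[H])/[CH:5]=[CH:8]\[CH3:6]`. Partner A is `[CH2:9]=N`, which bears H9 and C9, and partner B is `[CH2:6]=[CH:8][CH:5]=[C:2]=N`, which bears C2, C5, C6 and C8.

What can be read off the drawing? C2 is the central carbon of the cumulated chain, with double bonds to nitrogen and to C5, while C9 carries H9 and a double bond to its own nitrogen. Two bonds form, C2-C9 and C6-H9, and one breaks, C9-H9. C2-C5 drops to a single bond, C5-C8 rises to a double bond, and C6-C8 drops to a single bond. C6 ends as a methyl carbon. At the transition state the reacting atoms form a ring of six atoms.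

What did the forecaster make of this? The forecaster reasoned that the price would be the cleavage of a strong C9-H9 bond with no substituent to help. It thought the transfer to C6 across a long chain would make the cyclic arrangement demanding. The forecaster judged that these costs would fix the height of the barrier. It expected C9-H9 to stretch and the forming C6-H9 bond to remain somewhat longer than the breaking one. The forecaster concluded that the transition state would lie near the middle of the path.

How high is the climb? For the energies that follow, the level is ωB97M-V/def2-TZVP//B3LYP-D3(BJ)/def2-SVP in the gas phase and the energies are given in electronic energy, unless something else is named; a barrier is counted from the complex of the two partners. On the height itself, with the saddle point and the minima on both sides kept as optimised at B3LYP-D3(BJ)/def2-SVP, the barrier in electronic energy above the complex of the two partners in the gas phase comes to 37.2 kcal/mol at B3LYP-D3(BJ)/def2-SVP, 41.9 kcal/mol at M06-2X/def2-TZVP and 43.1 kcal/mol at ωB97M-V/def2-TZVP. The blind forecast of 33.0 kcal/mol for the barrier in electronic energy above the complex of the two partners at ωB97M-V/def2-TZVP//B3LYP-D3(BJ)/def2-SVP in the gas phase came out 10.1 kcal/mol too low.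

What does the whole step yield, and where does the cost sit? The balance of the step is a -31.4 kcal/mol reaction energy in electronic energy between the minima at the two ends of the path at ωB97M-V/def2-TZVP//B3LYP-D3(BJ)/def2-SVP in the gas phase. Between the partners, the electronic distortion energy of partner B at B3LYP-D3(BJ)/def2-SVP in the gas phase, 34.6 kcal/mol, is larger than that of partner A, 18.6 kcal/mol. Against this stands an electronic interaction energy of -20.0 kcal/mol between the two distorted partners at the transition state at B3LYP-D3(BJ)/def2-SVP in the gas phase.

Does charge pass between the partners? Between their frontier orbitals, the gap from the HOMO of partner A to the LUMO of partner B at B3LYP-D3(BJ)/def2-SVP, 6.7 eV, is larger than the gap from the HOMO of partner B to the LUMO of partner A at B3LYP-D3(BJ)/def2-SVP, 5.4 eV. Counting charge and bond order needs a convention: bond orders are Wiberg bond orders in the IAO basis and charges are IAO charges, at B3LYP-D3(BJ)/def2-SVP. Partner A has given up 0.04 e of charge at the transition state, and partner B has taken up 0.04 e of charge at the transition state.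

Where is the hydrogen on its way between the two carbons? The bond that breaks runs from C9-H9 at 1.11 Å at the reactant end of the path to C9-H9 at 1.21 Å at the transition state. The forecast of 1.36 Å for C9-H9 came out 0.15 Å too long. The bond forming to the same hydrogen has C6-H9 at 1.10 Å at the product end of the path, against C6-H9 at 1.72 Å at the transition state. The forecast of 1.45 Å for C6-H9 came out 0.27 Å too short. For the new carbon-carbon bond the pair is C2-C9 at 1.51 Å at the product end of the path and C2-C9 at 1.90 Å at the transition state.

What motion carries the system across? The saddle has a single imaginary frequency of 795i cm-1. C6-H9 makes up 56% of the stretching of the three forming and breaking bonds in the imaginary mode, C9-H9 makes up 27% of the stretching of the three forming and breaking bonds in the imaginary mode and C2-C9 makes up 17% of the stretching of the three forming and breaking bonds in the imaginary mode.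

How far have the bonds come, then? The path has a single stage. The ring bonds that form and break show a bond order of 0.22 for C6-H9 at the transition state, a bond order of 0.48 for C2-C9 and a bond order of 0.64 for C9-H9. Along the carbon chain the calculation has a bond order of 1.30 for C2-C5, a bond order of 1.41 for C5-C8 and a bond order of 1.51 for C6-C8. C6-H9 has made 23% of its change in bond order, C2-C9 has made 49% of its change in bond order and C9-H9 has made 31% of its change in bond order. The three forming and breaking bonds have made 34% of their change in bond order on average. The blind forecast that the transition state would be central does not hold: the transition state is early.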